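`C/[C:9](N)=[N:1]\O[CH:3]=[CH2:4]`

C9-C4, C3-N1, C3-C4 and C9-N1 are the bonds to be made or altered in `C/[C:9](N)=[N:1]\O[CH:3]=[CH2:4]>>C[C:9]1(N)[N:1]2O[CH:3]2[CH2:4]1`. What changes in this step is this: a carbon-carbon bond forms, a carbon-nitrogen bond forms, a carbon-carbon double bond becomes a single bond and a carbon-nitrogen double bond becomes a single bond; the class of this step holds steps that start from one molecule, taken from a public data set and computed anew, that share one pattern of such changes with it. Of a structure only the changing bonds, and which of them have an atom in common, decide on membership; 9 non-hydrogen atoms is the largest member's size.

The reactant is a single open-chain molecule. C9 carries a methyl group and an amino group and is double-bonded to N1. N1 carries an oxygen atom, and that oxygen links it to a vinyl group. C3 is the inner carbon of the vinyl group and bears the oxygen and one hydrogen; C4 is its methylene end and bears two hydrogens. The double bonds C9-N1 and C3-C4 stand at the two ends of a chain that runs C9, N1, oxygen, C3, C4. In the step, C9-C4 forms between the carbon with the methyl and amino groups and the methylene end, and C3-N1 forms between the inner vinyl carbon and the nitrogen. C3-C4 drops to a single bond, and C9-N1 drops to a single bond. At the saddle point the reacting atoms C3, C4, C9 and N1 form a ring of four atoms.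

The product holds two rings that share the new C3-N1 bond: a three-membered ring of N1, the oxygen and C3, and a four-membered ring of N1, C9, C4 and C3. In it C9 bears the methyl group, the amino group, N1 and C4, and C4 is a methylene link between C9 and C3.

The two barriers told here count from the minimum at the reactant end of the path; in this class one molecule passes through the saddle point; all at B3LYP-D3(BJ)/def2-SVP in the gas phase, the geometries and harmonic frequencies too. The zero-point energy is the vibrational energy left at absolute zero; the saddle point's share less the starting point's is added to the electronic barrier. With zero-point energy the barrier of this step reads 77.1 kcal/mol, in electronic energy 78.8 kcal/mol: they differ by the correction, -1.7 kcal/mol. In the 77 steps counted for this class the median correction is -1.9 kcal/mol, four in five from -2.8 kcal/mol to -0.5 kcal/mol; this step's correction lies inside that range. Taking 1.9 kcal/mol off the electronic barrier of each of these steps gave the one with zero-point energy to within 1.4 kcal/mol in at least four cases in five: the margin to keep. What the median correction gives here, 76.9 kcal/mol, misses the computed 77.1 kcal/mol by 0.2 kcal/mol: inside the margin.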